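The drawing `COC(=O)C[C:3]#[N+:1][S-:5].N#CC[N:8]=[CH2:2]>>COC(=O)C[C:3]1=[N:1][S:5][CH2:2][N:8]1CC#N` names the bonds to be made: C3-N8 and S5-C2 form, and a ring closes. No bond is cut outright, while C3-N1 drops to a double bond and N8-C2 drops to a single bond. The product carries a ring of five atoms.

As drawn, from left to right, this step is a 1,3-dipolar cycloaddition of a nitrile sulfide to an imine.

Which atoms have to meet, and what stands next to them? Partner A is `COC(=O)C[C:3]#[N+:1][S-:5]`, which bears N1, C3 and S5, and partner B is `[CH2:2]=[N:8]CC#N`, which bears C2 and N8. In partner A, C3 and S5 are the two ends of a three-atom chain with N1 in the middle. In partner B, C2 is a methylene end and N8 carries the other substituent. Each of the two outer groups lies one methylene away from a reacting atom: the methyl ester group from C3 and the cyano group from N8.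

How far apart are the reacting atoms at the transition state? The optimised structure has 2.07 Å for C3-N8 and 2.62 Å for S5-C2 at the transition state. The path ends with a C3-N8 distance of 1.40 Å at the product end of the path and an S5-C2 distance of 1.85 Å.

How far has each bond come by then? The charges are IAO charges and the bond orders are of Wiberg's kind, in the IAO basis, at B3LYP-D3(BJ)/def2-SVP. The calculation has C3-N8 with a bond order of 0.32 at the transition state and S5-C2 with a bond order of 0.32. For the remaining two bonds, it has C3-N1 with a bond order of 2.22 and N8-C2 with a bond order of 1.64. In terms of progress, C3-N8 has covered 28% of the way to its product bond order, and S5-C2 has covered 30% of the way to its product bond order. Between the two new bonds, at the transition state, S5-C2 and C3-N8 are about equally far along.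

Where does this point lie between reactants and product? This is an early transition state, and the path has a single stage.

Which partner gives electrons, and which takes them up? Among the frontier orbitals, the gap from the HOMO of partner B to the LUMO of partner A at B3LYP-D3(BJ)/def2-SVP, 7.2 eV, is larger than the gap from the HOMO of partner A to the LUMO of partner B at B3LYP-D3(BJ)/def2-SVP, 4.7 eV. In the computed charges, partner A has given up 0.04 e of charge at the transition state, and partner B has taken up 0.04 e of charge at the transition state.

How high is the climb? For the energies, unless something else is named, barriers are counted from the separated molecules and given in free energy (harmonic, 1 atm), in the gas phase, at ωB97M-V/def2-TZVP//B3LYP-D3(BJ)/def2-SVP. In the calculation the climb comes out as a barrier of 15.4 kcal/mol above the separated molecules, in free energy (harmonic, 1 atm) at ωB97M-V/def2-TZVP//B3LYP-D3(BJ)/def2-SVP in the gas phase.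

What does it cost to bend each partner into shape? Here the electronic distortion energy of partner B at B3LYP-D3(BJ)/def2-SVP in the gas phase, 3.1 kcal/mol, is smaller than that of partner A, 17.7 kcal/mol. Against this cost stands an electronic interaction energy of -25.7 kcal/mol between the two distorted partners at the transition state at B3LYP-D3(BJ)/def2-SVP in the gas phase.

Where does the step end? The computed end point is a reaction energy of -33.8 kcal/mol between the separate, relaxed molecules of the two sides, in free energy (harmonic, 1 atm) at ωB97M-V/def2-TZVP//B3LYP-D3(BJ)/def2-SVP in the gas phase.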